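The methoxymethyl member: `[N-:1]=[N+:7]=[O:2].COC[CH:9]=[C:4](C)C>>COC[C@@H:9]1[O:2][N:7]=[N:1][C:4]1(C)C`. The cyclopropyl member: `[N-:1]=[N+:7]=[O:2].C[C:4](C)=[CH:9]C1CC1>>C[C:4]1(C)[N:1]=[N:7][O:2][C@H:9]1C1CC1`.

One class holds both reactions shown: taken from left to right as drawn, either one is a 1,3-dipolar cycloaddition of nitrous oxide to an alkene.

One group is swapped, and it is the group on C9: a methoxymethyl group in the methoxymethyl member, a cyclopropyl group in the cyclopropyl member. On the left-hand side of each reaction stand two separate molecules: nitrous oxide, the chain N1, N7, O2 with a formal minus on N1 and a formal plus on N7, and an alkene with the double bond C9-C4, where C4 carries two methyl groups and C9 carries one hydrogen and the swapped group. On the right-hand side stands one molecule, a five-membered ring running O2, N7, N1, C4, C9. For both members, O2-C9 forms and N1-C4 forms. O2-N7 drops to a single bond, and C9-C4 drops to a single bond. No bond is lost outright, and the formal charges on N1 and N7 are gone. The swapped group sits directly on C9, one of the atoms whose bonds change: an alkene carbon on the left-hand side, a ring carbon bonded to O2 and C4 on the right-hand side. A methylene carbon of the methoxymethyl group makes the link to C9, and a carbon of the three-membered ring does so in the cyclopropyl group.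

The four numbers rest on the structures optimised at B3LYP-D3(BJ)/def2-SVP; the four reaction energies are electronic energies, computed for the gas phase; both reaction energies are defined alike: the difference between the separate, relaxed molecules of the two sides, with the left-hand side subtracted; lower means further towards the negative; at 1.0 kcal/mol or less apart, two reaction energies are too close to call.

The methoxymethyl member's reaction energy at B3LYP-D3(BJ)/def2-SVP amounts to -10.6 kcal/mol, the cyclopropyl member's to -8.3 kcal/mol; the difference comes to 2.3 kcal/mol, and the lower value belongs to the methoxymethyl member.

Taken at ωB97M-V/def2-TZVP, the reaction energy is -15.4 kcal/mol in the methoxymethyl member's case and -14.2 kcal/mol in the cyclopropyl member's; the methoxymethyl member's reaction energy is the lower of the two, by 1.2 kcal/mol.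

The difference, the cyclopropyl member's reaction energy less the methoxymethyl member's, is what a formal exchange would cost or give: the cyclopropyl member's reaction forwards together with the methoxymethyl member's backwards.

The methoxymethyl member's reaction energy shifts by -4.8 kcal/mol between B3LYP-D3(BJ)/def2-SVP and ωB97M-V/def2-TZVP; the cyclopropyl member's shifts by -5.9 kcal/mol; the difference between the two changes by 1.1 kcal/mol, from +2.3 kcal/mol to +1.2 kcal/mol.

The count for this class covers 245 pairs built from 216 reactions: 0.6 kcal/mol is the median size of a difference's change, 4.7 kcal/mol that of a reaction energy's shift; in eight pairs out of ten the change is 1.0 kcal/mol or less; a lower member is named at B3LYP-D3(BJ)/def2-SVP in 179 pairs; at ωB97M-V/def2-TZVP that member stays lower in 163, gives way in none, and the call is too close in 16; this pair is one of the pairs counted for the class.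

For a pair of the class that was not counted, no correction is applied: the difference at B3LYP-D3(BJ)/def2-SVP is taken over at ωB97M-V/def2-TZVP, and eight times out of ten that misses by 1.0 kcal/mol or less; in 163 of the 179 ranked pairs the lower member stays the same; one reaction energy alone shifts by 4.7 kcal/mol in the median, at least double the 0.6 kcal/mol of a difference; the 1.0 kcal/mol reflects how the differences scatter, not how accurate either level is.

This pair: a change of 1.1 kcal/mol in the difference, outside the 1.0 kcal/mol that covers eight pairs in ten; the methoxymethyl member stays the lower member, at B3LYP-D3(BJ)/def2-SVP and at ωB97M-V/def2-TZVP.

How often such an estimate holds was counted on some computed cases of the class; for further cases it may hold less often.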